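`C[C@H:2](Cl)[C:5](=O)[N:7]=[N+:1]=[N-:8]>>C[C@H:2](Cl)[N:7]=[C:5]=O.[N:1]#[N:8]`

`CC(C)(C)[C@@H:2](C)[C:5](=O)[N:7]=[N+:1]=[N-:8]>>CC(C)(C)[C@@H:2](C)[N:7]=[C:5]=O.[N:1]#[N:8]`

The two reactions drawn here belong to one class: read from left to right, each is a Curtius rearrangement.

The two reactants differ at one position: C2 carries a chlorine atom in the chloro member and a tert-butyl group in the tert-butyl member. In both, C2 also bears a methyl group and a hydrogen atom and is bonded to the carbonyl carbon C5. C5 holds its oxygen by a double bond and is joined by a single bond to the azide chain of N7, N1 and N8, where N1 has the formal positive charge and N8 the formal negative charge. Each reactant is thus an acyl azide. The bond changes are the same in both reactions: C2-N7 forms, C2-C5 breaks and N7-N1 breaks. C5-N7 rises to a double bond, and N1-N8 rises to a triple bond. The varied group is attached directly to C2, an atom that loses its bond to C5 and gains one to N7, and it remains on C2 in the product. Each reaction gives two products: dinitrogen, made up of N1 and N8, and an isocyanate, in which C2 is bonded to N7 and a chain of two double bonds runs from N7 through C5 to the oxygen.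

A barrier means, for both members, the height above the reactant at its lowest located minimum; at 1.0 kcal/mol or less a gap counts as too close to call; the kind of energy and the level stay the same throughout: electronic energy, at B3LYP-D3(BJ)/def2-SVP; both media use one set of geometries, optimised in the gas phase.

The barriers in the gas phase are 36.2 kcal/mol for the chloro member and 33.9 kcal/mol for the tert-butyl member: the tert-butyl member has the lower barrier, by 2.3 kcal/mol.

The chloro member's barrier stands at 35.6 kcal/mol and the tert-butyl member's at 33.3 kcal/mol in a conductor-like polarizable continuum model of toluene; the tert-butyl member's is the lower by 2.3 kcal/mol.

The chloro member's barrier moves by -0.6 kcal/mol from the gas phase to the conductor-like model of toluene, the tert-butyl member's by -0.6 kcal/mol: taken as the tert-butyl member's barrier less the chloro member's, the gap is -2.3 kcal/mol before the change and after, the same to the tenth.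

With 238 pairs of 183 reactions of this class counted, the median size of a barrier's move is 0.8 kcal/mol, that of a gap's move 0.1 kcal/mol; 0.3 kcal/mol or less is the move of eight gaps in ten; of the 100 pairs with a called gap in the gas phase the order is the same in the conductor-like model of toluene for 91, the other way round for none and too close to call for 9; the class's count takes in this pair too.

As for a further pair of this class, what the gap is in the gas phase serves as the estimate in the conductor-like model of toluene, and eight of ten stay within 0.3 kcal/mol of that; against a gap's 0.1 kcal/mol, a barrier's own median move is 0.8 kcal/mol: twice as much or more; these numbers leave aside how near the continuum model comes to the truth.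

For this pair the gap's move is 0.0 kcal/mol: within the 0.3 kcal/mol that covers eight cases of ten; and the order stands: the lower barrier is the tert-butyl member's in the gas phase and in the conductor-like model of toluene.

How often such an estimate holds was counted on some computed cases of the class; for further cases it may hold less often.

Outside that comparison, on the same geometries, the more reliable ωB97M-V/def2-TZVP gives gas-phase barriers of 27.8 kcal/mol for the chloro member and 26.0 kcal/mol for the tert-butyl member.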